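On the left of `CN(C)C(=O)[CH2:6][C:5](C)(C)[N+:8](=[O:7])[O-:4]>>CN(C)C(=O)[CH:6]=[C:5](C)C.[N:8](=[O:7])[OH:4]`, two neighbouring carbons stand out: one carries two methyl groups and a nitro group, and the other is a methylene joined to the carbonyl carbon of a dimethylamide group. As drawn, from left to right, this step is a five-centre loss of nitrous acid from a nitroalkane. The nitro-bearing carbon is C5, bonded to N8, and the methylene carbon is C6, with H6 as one of its two hydrogens. N8 carries the formal positive charge, O4 carries the formal negative charge, and O7 is drawn double-bonded to N8. The H6-C6 bond breaks, the H6-O4 bond forms, and the C5-N8 bond breaks. C6-C5 rises to a double bond. The new double bond stands in the amide product `C[C:5](C)=[CH:6]C(=O)N(C)C`, where C6 bears one hydrogen. The other product is nitrous acid, `[O:7]=[N:8][OH:4]`, in which O4 bears the former H6 and the formal charges on N8 and O4 are gone. Gas phase, electronic energies, barriers from the reactant at its lowest located minimum; the geometries come from B3LYP-D3(BJ)/def2-SVP. Between B3LYP-D3(BJ)/def2-SVP and B3LYP-D3(BJ)/def2-TZVP this step's barrier moves by -1.7 kcal/mol: from 40.4 kcal/mol to 38.7 kcal/mol. Eight of ten of the 94 steps of its class computed alike show a move between -2.5 kcal/mol and -0.7 kcal/mol, with a median of -1.6 kcal/mol: this step lies inside that span. The barrier at B3LYP-D3(BJ)/def2-TZVP of a next step computed alike is estimated by its barrier at B3LYP-D3(BJ)/def2-SVP with the class's median added, give or take 0.9 kcal/mol: the sum lay that near in eight of ten or more of the steps counted. Before anything is added, this step's two barriers stand 1.7 kcal/mol apart; with the median added the sum reads 38.8 kcal/mol and misses by 0.1 kcal/mol: within the allowance. The 94 steps counted do not include this step.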